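Read as drawn, the reactant `CC(C)C[C:4]([S:6][CH2:2][CH:8]=[CH2:9])=[CH2:3]` is a sulfide whose sulfur, S6, links two unsaturated pieces. On one side stands the allyl group, with the methylene C2 bonded to sulfur, then C8, then the terminal methylene C9. On the other side stands C4, which carries a terminal methylene, C3, and an isobutyl group. The product `CC(C)C[C:4](=[S:6])[CH2:3][CH2:9][CH:8]=[CH2:2]` has the same atoms joined differently. C3-C9 forms and S6-C2 breaks. C4-S6 rises to a double bond, as does C2-C8, while C3-C4 drops to a single bond and C8-C9 does likewise. The six labelled atoms make up a ring of six at the transition state, and the path treated here passes through the boat shape. The isobutyl group sits on C4, next to the reacting atoms and outside that ring.

From the structures alone, the forecaster reasoned that the isobutyl group should neither hinder nor steer the step much. It reasoned that sulfur, with its weaker and longer bond to carbon, should bring the barrier down relative to the oxygen analogue, but that the boat shape would pull it back up. The forecaster thought that the soft, polarizable S6-C2 bond should stretch before C3-C9 had developed much, so that the breaking bond would change before the forming one. The transition state was expected to lie midway between sulfide and thioketone, since the forecaster judged this usual for such a rearrangement. The forecaster pictured a single pericyclic event, which should pass in one smooth stage through one transition state.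

Two conventions come before the numbers. On energies, what follows is electronic energy at B3LYP-D3(BJ)/def2-SVP in the gas phase wherever nothing else is named, with each barrier counted from the minimum at the reactant end of the path. On the bonding measures, by bond order is meant the Wiberg bond order in the IAO basis, by charge the IAO charge.

The path can now be walked from the sulfide end. In the opening part of the stretch the points of interest are the separation of the two methylene carbons and the hold of sulfur on C2: at 26% of the stretch of the path in which the bonds change the electronic energy at B3LYP-D3(BJ)/def2-SVP in the gas phase is 15.5 kcal/mol above the minimum at the reactant end of the path, with C3-C9 at 2.59 Å (bond order 0.09), S6-C2 at 2.13 Å (0.76).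

The next thing to look at is the top of the profile. The calculation places there a barrier of 23.4 kcal/mol in electronic energy above the minimum at the reactant end of the path at B3LYP-D3(BJ)/def2-SVP in the gas phase. A single-point energy on the same geometry yields a barrier of 31.4 kcal/mol in electronic energy above the minimum at the reactant end of the path at ωB97M-V/def2-TZVP//B3LYP-D3(BJ)/def2-SVP in the gas phase. Concerning the height, the blind forecast of 30.0 kcal/mol for the barrier in electronic energy above the minimum at the reactant end of the path at B3LYP-D3(BJ)/def2-SVP in the gas phase came out 6.6 kcal/mol too high.

Where on the path does this top lie? The transition state comes at 52% of the stretch of the path in which the bonds change. As to its position, the blind forecast that the transition state would be central holds: judged by how far the bond changes have come, the transition state is central.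

Do the two bonds change one after the other? S6-C2 is half changed at 46% of the stretch of the path in which the bonds change, and C3-C9 is half changed at 58% of that stretch. Turning to the sequence: the blind forecast that S6-C2 would change before C3-C9 along the path has the numbers leaning in its favour: they put S6-C2 ahead, though not by enough on every measure for a firm call.

The forecast that the path would run in one stage holds: along the path the bonds change in one stage.

What remains is the thioketone end of the stretch, where the same two atom pairs are worth a final look: at 97% of the stretch of the path in which the bonds change the electronic energy at B3LYP-D3(BJ)/def2-SVP in the gas phase is 5.3 kcal/mol above the minimum at the reactant end of the path, with C3-C9 at 1.60 Å (bond order 0.92), S6-C2 at 2.90 Å (0.04).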